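Question: for the fragmentation `C[C:3](O)([OH:6])/[N+:8]([O-])=[N:4]/N>>C[C:3](O)=[O:6].N[NH:4][N:8]=O`, how high is the barrier, how long are the two bonds to the moving hydrogen at the saddle point, and where on the path does the transition state lie?

The forecaster could see the drawn structures, the bonds that change, the level and the medium; it could see no energy, no length and no bond order. The drawings show this much. In `C[C:3](O)([OH:6])/[N+:8]([O-])=[N:4]/N` the carbon C3 carries a methyl group, two hydroxyl groups and the nitrogen N8, which bears an oxide oxygen and is doubly bonded to N4. H6 sits on O6. On the way to `C[C:3](O)=[O:6]` and `N[NH:4][N:8]=O`, O6-H6 breaks, N4-H6 forms, C3-N8 breaks, N4-N8 drops to a single bond, and C3-O6 rises to a double bond, as does the bond from N8 to its oxygen. The reacting atoms H6, O6, C3, N8 and N4 close a ring of five atoms at the transition state.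

The forecaster reasoned that a ring of five is tighter than the ring of six that makes hydrogen-shift fragmentations easy. It reasoned that this, with the cost of breaking a full carbon-nitrogen single bond, should push the barrier up. Against that, the forecaster thought the second hydroxyl group on C3 would feed the new carbonyl group, and that the nitrogen fragment would leave acceptably as it settles into a nitroso group. The forecaster argued that the outer amino group would steady negative character on N4 only weakly, so that the proton should arrive about as the carbon-nitrogen bond parts. The forecaster expected H6 near the midpoint of its transfer, a little closer to O6. It reasoned that the bond from oxygen to hydrogen is the stronger one, and that the carbon-nitrogen bond would have to stretch before N4 could accept the proton. From this the forecaster concluded that the transition state would be central.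

Now the geometry. The hydrogen starts with O6-H6 at 0.98 Å at the reactant end of the path, and the optimised saddle point has O6-H6 at 1.19 Å at the transition state. On this bond, the forecast of 1.18 Å for O6-H6 is 0.01 Å shorter than the calculated value and counts as a hit. The new bond to nitrogen stands with N4-H6 at 1.29 Å, on its way to N4-H6 at 1.03 Å at the product end of the path. The blind forecast of 1.30 Å for N4-H6 at the transition state is 0.01 Å longer than the calculated value and counts as a hit. The bond between the two fragments goes from C3-N8 at 1.55 Å at the reactant end of the path to C3-N8 at 2.01 Å at the transition state.

How far have the bonds come? For what follows, charges are IAO charges and bond orders are Wiberg bond orders in the IAO basis, at B3LYP-D3(BJ)/def2-SVP. By this count, N4-H6 stands at 50% of its change in bond order at the transition state, O6-H6 stands at 51% of its change in bond order and C3-N8 stands at 55% of its change in bond order. The average: the three forming and breaking bonds have made 52% of their change in bond order on average. As to the place of the saddle point on the path, the blind forecast that the transition state would be central holds: the transition state is central.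

Last, the energy. The convention: unless something else is named, an energy here is an electronic energy at ωB97M-V/def2-TZVP on geometries from B3LYP-D3(BJ)/def2-SVP in the gas phase, and a barrier is counted from the minimum at the reactant end of the path. The products lie at a reaction energy in electronic energy between the minima at the two ends of the path at ωB97M-V/def2-TZVP//B3LYP-D3(BJ)/def2-SVP in the gas phase that comes to -9.1 kcal/mol. Two other functionals were tried on the same geometries; one yields a barrier of 16.0 kcal/mol in electronic energy above the minimum at the reactant end of the path at B3LYP-D3(BJ)/def2-SVP in the gas phase. The other yields a barrier of 20.0 kcal/mol in electronic energy above the minimum at the reactant end of the path at M06-2X/def2-TZVP//B3LYP-D3(BJ)/def2-SVP in the gas phase. The calculation finds a barrier of 19.7 kcal/mol in electronic energy above the minimum at the reactant end of the path at ωB97M-V/def2-TZVP//B3LYP-D3(BJ)/def2-SVP in the gas phase. For the height of the climb, the blind forecast of 33.0 kcal/mol for the barrier in electronic energy above the minimum at the reactant end of the path at ωB97M-V/def2-TZVP//B3LYP-D3(BJ)/def2-SVP in the gas phase lies 13.3 kcal/mol over the calculated value.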